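`N#C[C:2]#[N+:3][O-:9].C/[CH:6]=[CH:1]\Cl`

The ring in which the bonds change has five atoms: C2, N3 and O9 from one molecule, C6 and C1 from the other. The whole reaction, with its labels, runs `N#C[C:2]#[N+:3][O-:9].C/[CH:6]=[CH:1]\Cl>>C[C@@H:6]1[C:2](C#N)=[N:3][O:9][C@@H:1]1Cl`.

One partner is `N#C[C:2]#[N+:3][O-:9]`. It is a short chain: C2 is joined to N3 by a triple bond, N3 carries a formal positive charge, and O9, bonded to N3, carries a formal negative charge. C2 has one substituent, a cyano group, and this is the only group on the molecule.

The other partner is `C/[CH:6]=[CH:1]\Cl`, a small alkene. C6 and C1 are the two carbons of its double bond. C6 bears a methyl group and one hydrogen; C1 bears a chlorine atom and one hydrogen. As drawn, the methyl group and the chlorine stand on the same side of the double bond.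

In this one step, C2-C6 forms and joins the carbon with the cyano group to the carbon with the methyl group. O9-C1 forms as well and joins the oxygen to the carbon with the chlorine. C6-C1 drops to a single bond, and C2-N3 drops to a double bond. Nothing leaves: every atom of both partners ends up in the one product.

That product is `C[C@@H:6]1[C:2](C#N)=[N:3][O:9][C@@H:1]1Cl`, a dihydroisoxazole with a ring of five atoms. Going round it, we meet C2, N3, O9, C1 and C6, and then C2 again. The cyano group stays on C2, now a ring carbon with a double bond to N3. The methyl group stays on C6, the ring carbon bonded to C2. The chlorine stays on C1, the ring carbon bonded to O9, so C1 carries both oxygen and chlorine. C6 and C1 each keep their hydrogen, and both are drawn as stereocentres.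

43 reactions that we have computed ourselves make up a card of this reaction's class: each, as drawn, a 1,3-dipolar cycloaddition of a nitrile oxide to an alkene, each with a path that joins its two ends; all of them pair a nitrile oxide with a (Z)-1,2-disubstituted alkene, and vary in the group on the nitrile oxide's carbon and in the (Z) group across the double bond from the methyl group. The level is ωB97M-V/def2-TZVP//B3LYP-D3(BJ)/def2-SVP in the gas phase, the energies are electronic, and a barrier counts from the separated molecules. The card's barriers have a median of 10.3 kcal/mol; eight of ten lie between 7.0 kcal/mol and 14.9 kcal/mol. With each member left out in turn, the median of the others misses its barrier by 2.7 kcal/mol on the mean and comes within two kcal/mol for 37% of them. Made without this reaction, the estimate is 10.2 kcal/mol. Calculated, the barrier is 14.8 kcal/mol. That lies at the upper edge of the span of the card's middle eight tenths. The estimate came out 4.6 kcal/mol too low, a miss larger than the card's mean error of 2.7 kcal/mol. At the saddle point, for C2-C6 the card's middle eight tenths run from 2.18 Å to 2.34 Å, the card's estimate is 2.25 Å, the calculated length 2.19 Å; for O9-C1 the card's middle eight tenths run from 2.32 Å to 2.65 Å, the card's estimate is 2.48 Å, the calculated length 2.43 Å. The saddle point is early, judged by how far the bond changes have come.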